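Let us start with what the forecaster has on the board and what it lacks. It sees the two drawn structures, `C[c:3]1[cH:7][nH:9][cH:1][n:4]1` on the left and `C[C@@H]1[C-]=[NH+]C=N1` on the right, the list of bonds that change, and the question. It sees no energy, no length and no geometry from any calculation.

We read the drawing ourselves. The ring has five atoms. C3 carries the methyl group and is joined to N4 and to C7. C7 carries H7 and is joined to N9, the nitrogen that bears a hydrogen. C1 stands between the two nitrogens. In this step C7-H7 breaks and C3-H7 forms, so the hydrogen moves from one ring carbon to its neighbour. The three reacting atoms, C3, H7 and C7, make a ring of three at the saddle point. In the product as drawn, C3 has four single bonds, C7 has a formal negative charge, and N9 has a formal positive charge.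

Now the forecaster's line of thought. The forecaster pictured H7 bridging the two carbons in a tight three-centre arrangement. It reasoned that such a shift of hydrogen between unsaturated carbons should be costly in itself because the overlap in that arrangement would be poor. It expected the ring to give up its cyclic delocalisation once C3 becomes saturated, and it expected that cost to push the barrier toward the top of what such shifts demand. The forecaster judged the product to be badly destabilised, with C7 left as a carbene-like centre that the neighbouring nitrogen could only partly relieve. The forecaster inferred that the saddle point should therefore lie late on the path and look like the product. For the geometry it expected both bonds to hydrogen to sit in the bridging range, and it expected the forming bond to be the shorter one.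

So much for the expectation. We turn to the geometry that the calculation gives. For the bridging hydrogen we find C3-H7 at 1.26 Å and C7-H7 at 1.39 Å at the transition state. For reference, the old bond starts with C7-H7 measuring 1.09 Å at the reactant end of the path, and the new one ends with C3-H7 measuring 1.11 Å at the product end of the path.

How far along are the two bonds in electronic terms? A word on definitions: by bond order is meant the Wiberg bond order in the IAO basis, by charge the IAO charge, at B3LYP-D3(BJ)/def2-SVP. The calculation gives a C3-H7 bond order of 0.51 at the transition state and a C7-H7 bond order of 0.38. As a share of the way, on average the two forming and breaking bonds stand at 60% of their change in bond order. On their relation to one another, at the transition state, C7-H7 and C3-H7 are about equally far along. And on the course of the path, the path runs in one stage.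

What happens to the charge on the carbon that H7 leaves? The calculation gives a charge of -0.14 e on C7 at the reactant end of the path, and then a charge of -0.28 e on C7 at the transition state. The migrating hydrogen itself carries a charge of 0.22 e on H7.

Now we need the energies, and a convention for them: unless something else is named, an energy here is an electronic energy at ωB97M-V/def2-TZVP on geometries from B3LYP-D3(BJ)/def2-SVP in the gas phase, and a barrier is counted from the minimum at the reactant end of the path. The calculation gives a barrier of 61.3 kcal/mol in electronic energy above the minimum at the reactant end of the path at ωB97M-V/def2-TZVP//B3LYP-D3(BJ)/def2-SVP in the gas phase. The two ends of the path are separated by a reaction energy of 50.1 kcal/mol in electronic energy between the minima at the two ends of the path at ωB97M-V/def2-TZVP//B3LYP-D3(BJ)/def2-SVP in the gas phase.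

We go through the guesses one by one. On the height of the climb, the blind forecast of 72.0 kcal/mol for the barrier in electronic energy above the minimum at the reactant end of the path at ωB97M-V/def2-TZVP//B3LYP-D3(BJ)/def2-SVP in the gas phase came out 10.7 kcal/mol too high. On the place of the saddle point along the path, the blind forecast that the transition state would be late does not hold: the transition state is central. On the new bond to hydrogen, the blind forecast of 1.32 Å for C3-H7 at the transition state came out 0.06 Å too long, which counts as a hit. On the old bond to hydrogen, the forecast of 1.40 Å for C7-H7 came out 0.01 Å too long, which counts as a hit.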